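`CC(C)C[n:9]1[n:4][cH:3][n:2][n:6]1`

I start with the drawing. The ring has five atoms: four nitrogens and one carbon. An isobutyl group sits on N9. The ring neighbours of N9 are N4 and N6. C3 carries the only ring hydrogen, and it sits between N4 and N2. N2 is joined to N6, and N6 is joined back to N9. The step I have to run in my head is `CC(C)C[n:9]1[n:4][cH:3][n:2][n:6]1>>CC(C)C[N-:9][N+:4]#[CH:3].[N:2]#[N:6]`. The step drawn here, read from left to right, is a loss of dinitrogen from a 2-substituted tetrazole to a nitrile imine.

I read off what changes. Two ring bonds break, C3-N2 and N9-N6. N2 and N6 leave as dinitrogen. N9, N4 and C3 stay joined as a chain of three atoms, with the isobutyl group still on N9. As drawn, that chain has a triple bond between N4 and C3, a positive charge on N4 and a negative charge on N9.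

What would one expect from these structures? The forecaster reasoned that the nitrile imine would be a high-energy dipole, and it guessed a figure for the barrier on those grounds. It expected a late transition state, because the ring would have to be largely dismantled and the triple bonds largely formed before the energy crested. It expected both bonds to break through a single transition state in one stage. The forecaster judged N9-N6 to be the weaker ring bond, and it expected that bond to stretch first. C3-N2 was expected to trail, since it would belong to the sturdier carbon-nitrogen framework.

Now I walk the path. Unless something else is named, barriers are counted from the minimum at the reactant end of the path and given in electronic energy, in the gas phase, at B3LYP-D3(BJ)/def2-SVP. By bond order is meant the Wiberg bond order in the IAO basis, by charge the IAO charge. The atoms to watch are C3, N2, N9 and N6. Once 2% of the stretch of the path in which the bonds change lies behind, the electronic energy at B3LYP-D3(BJ)/def2-SVP in the gas phase has come to 9.8 kcal/mol above the minimum at the reactant end of the path; C3-N2 measures 1.36 Å (bond order 1.33), N9-N6 measures 1.44 Å (1.18).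

Which bond moves first, N9-N6 or C3-N2? The blind forecast that N9-N6 would change before C3-N2 along the path holds: along the path N9-N6 changes before C3-N2. N9-N6 is half changed at 32% of the stretch of the path in which the bonds change, and C3-N2 is half changed at 56% of that stretch.

Now the shape of the path. The blind forecast that the path would run in one stage holds: along the path the bonds change in one stage.

Where does the transition state lie? The transition state comes at 63% of the stretch of the path in which the bonds change. The blind forecast that the transition state would be late holds: the two breaking bonds have made 70% of their change in bond order at the transition state, on average: by that measure (under 40% early, over 60% late) it is late; where it lies on the way, in per cent of the stretch, is another measure.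

How high is the crest? The calculation gives a barrier of 53.3 kcal/mol at ωB97M-V/def2-TZVP//B3LYP-D3(BJ)/def2-SVP in the gas phase, in electronic energy, above the minimum at the reactant end of the path. Beside it stands a barrier of 46.2 kcal/mol at B3LYP-D3(BJ)/def2-SVP in the gas phase, in electronic energy, above the minimum at the reactant end of the path. The blind forecast of 42.0 kcal/mol for the barrier in electronic energy above the minimum at the reactant end of the path at B3LYP-D3(BJ)/def2-SVP in the gas phase lies 4.2 kcal/mol under the calculated value.

I go past the crest and look at C3-N2 and N9-N6 once more. Once 74% of the stretch of the path in which the bonds change lies behind, the electronic energy at B3LYP-D3(BJ)/def2-SVP in the gas phase has come to 43.5 kcal/mol above the minimum at the reactant end of the path; C3-N2 measures 2.01 Å (bond order 0.30), N9-N6 measures 2.29 Å (0.19). The point at 74% of that stretch is not the path's end: its energy stands 18.4 kcal/mol above the minimum at the product end of the path. The computed step carries a 25.1 kcal/mol reaction energy at B3LYP-D3(BJ)/def2-SVP in the gas phase, in electronic energy, between the minima at the two ends of the path.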